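Notes to self. Bonds to make and break in `C/[CH:5]=[S+:7]/[O-:4].COC(=O)[C:2]#[C:9]C(F)(F)F>>COC(=O)[C:2]1=[C:9](C(F)(F)F)[O:4][S:7][C@H:5]1C`: C5-C2 and O4-C9 are the two new ones, and no bond is drawn as breaking outright. C5-S7 drops to a single bond and C2-C9 drops to a double bond. S7-O4 is a single line on both sides of the drawing.

Now the left side, atom by atom. In `C/[CH:5]=[S+:7]/[O-:4]` the chain runs C5, S7, O4: C5 carries one hydrogen and a methyl group, S7 is doubly bonded to C5 and carries a formal plus charge, and O4 is the terminal oxygen with a formal minus charge. The two ends of that chain are C5 and O4, and these are the atoms that take new bonds.

In `COC(=O)[C:2]#[C:9]C(F)(F)F` the triple bond C2-C9 has a different group on each end: C2 holds the methyl ester group and C9 holds the trifluoromethyl group. The drawing pairs the ends this way: C5 goes to the carbon with the ester group, and O4 goes to the carbon with the trifluoromethyl group.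

The product `COC(=O)[C:2]1=[C:9](C(F)(F)F)[O:4][S:7][C@H:5]1C` has a ring of five atoms, running C2, C9, O4, S7, C5 and back to C2. C2-C9 is the ring's double bond, with the ester group still on C2 and the trifluoromethyl group still on C9. C5 is a stereocentre carrying the methyl group and one hydrogen, and S7 is bonded to O4 and C5 by single bonds. The formal charges of the left side are gone: the product is drawn neutral.

At the saddle point the reacting atoms form a ring of five atoms: C5, S7 and O4 from one partner, C2 and C9 from the other. How high is the barrier for this ring closure?

No structure was relaxed in a solvent: each number there rests on single points at the gas-phase geometries and is set against the gas phase; energies are electronic, at B3LYP-D3(BJ)/def2-SVP, the barrier counted from the complex of the two partners; 0.5 kcal/mol or less counts as about the same. For this ring closure the calculation finds a barrier of 11.6 kcal/mol in the gas phase. Acetonitrile lowers the barrier by 0.2 kcal/mol in the conductor-like model and lowers it by 0.6 kcal/mol in SMD: the first counts as about the same as in the gas phase. Toluene lowers the barrier by 0.1 kcal/mol in the conductor-like model and lowers it by 0.3 kcal/mol in SMD: both count as about the same as in the gas phase. Acetonitrile and toluene leave the barrier about where the other does, 0.1 kcal/mol apart, both in the conductor-like model. By charge is meant the IAO charge. The labelled atoms are C5, S7 and O4 of the three-atom chain and the alkyne carbons C2 and C9, and at them C5-C2 and O4-C9 form, C5-S7 drops to a single bond and C2-C9 drops to a double bond. Signs aside, the labelled atoms bear 0.34 e less charge at the transition state than at the reactant end of the path. Of every 100 steps computed alike whose labelled atoms bear over 0.10 e less charge, signs aside, at the transition state, acetonitrile in the conductor-like model lowers the barrier in 31, leaves it about the same in 37 and raises it in 32: this step is one of the 37 with about the same barrier; in SMD acetonitrile lowers this step's barrier.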